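`CC(=O)c1c[c:5]([O:4][CH2:2][CH:3]=[CH2:8])[cH:6][cH:9][cH:10]1>>CC(=O)C1=C[C:5](=[O:4])[C@H:6]([CH2:8][CH:3]=[CH2:2])[CH:9]=[CH:10]1`

Which has come furthest at the transition state: the breaking bond between the ether oxygen and the allyl methylene carbon, or the new bond from the far allyl carbon to the ring?

The starting material `CC(=O)c1c[c:5]([O:4][CH2:2][CH:3]=[CH2:8])[cH:6][cH:9][cH:10]1` is an allyl aryl ether with an acetyl group on the benzene ring; the product `CC(=O)C1=C[C:5](=[O:4])[C@H:6]([CH2:8][CH:3]=[CH2:2])[CH:9]=[CH:10]1` is a cyclohexadienone with the allyl group on a ring carbon beside the new carbonyl. C6-C8 forms and O4-C2 breaks.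

In the order reactant end of the path, transition state, product end, the bonds that change have these Wiberg orders (IAO basis, at B3LYP-D3(BJ)/def2-SVP): C6-C8 0.00, 0.35, 0.94; O4-C2 0.94, 0.24, 0.00; C5-O4 1.06, 1.47, 1.79; C2-C3 1.02, 1.54, 1.97; C6-C5 1.37, 1.17, 0.96; C3-C8 1.97, 1.42, 1.03; C6-C9 1.41, 1.27, 1.03; C9-C10 1.47, 1.59, 1.82.

O4-C2 is the ether link between the oxygen and the allyl methylene, and C6-C8 joins the vinyl end of the allyl group to the ring carbon next to the oxygen-bearing one; among the bonds that form or break the one furthest along at the transition state is O4-C2, which breaks, at 74% of its change in bond order; the one least far along is C6-C8, which forms, at 37%.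

Over the bonds that form or break (C6-C8 and O4-C2), and not over those that only change their order, the synchronicity at the transition state comes to 0.66; at 1 all of them would have gone through the same share of their change in bond order.

The transition state has a single imaginary frequency of 346i cm-1; of the stretching of the two forming and breaking bonds in that mode C6-C8 makes up the largest share, 58%.

In e, and once more in the order reactant end of the path, transition state, product end, the labelled atoms bear these IAO charges, at B3LYP-D3(BJ)/def2-SVP: C6 -0.19, -0.16, -0.16; C5 0.20, 0.28, 0.35; O4 -0.33, -0.45, -0.42; C2 -0.04, -0.16, -0.29; C3 -0.14, -0.16, -0.12; C8 -0.28, -0.20, -0.22; C9 -0.13, -0.13, -0.10; C10 -0.14, -0.14, -0.16.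

O4 is the ether oxygen that is drawn as the ketone oxygen of the product, and C2 is the methylene carbon attached to it that is drawn as the terminal alkene carbon of the product; on the way to the transition state O4 and C2 have become more negative by 0.12 e and 0.12 e: the two largest such shifts among the labelled atoms.

Added up over the changing bonds that end at one atom, the Wiberg orders at the reactant end of the path, at the transition state and at the product end come to: O4 (O4-C2 and C5-O4): 2.00, 1.71, 1.79, at the transition state neither lowest nor highest by as much as 0.10; C2 (O4-C2 and C2-C3): 1.96, 1.78, 1.97, lowest at the transition state.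

For this boat-shaped transition state, where six of the labelled atoms, C6 among them, make up the ring, the calculation gives a 46.0 kcal/mol barrier in electronic energy above the reactant at its lowest located minimum at ωB97M-V/def2-TZVP//B3LYP-D3(BJ)/def2-SVP in the gas phase.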